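`C[c:6]1[n:5][n:3][cH:10][n:4][n:8]1.C1CC1[CH:7]=[CH2:2]>>C[C@@:6]12[N:5]=[N:3][C@@H:10]([N:4]=[N:8]1)[CH2:2][C@H:7]2C1CC1`

`C[c:6]1[n:5][n:3][cH:10][n:4][n:8]1.C[Se][CH:7]=[CH2:2]>>C[Se][C@H:7]1[C@@:6]2(C)[N:5]=[N:3][C@H:10]([N:4]=[N:8]2)[CH2:2]1`

Read from left to right, both reactions drawn here are of one class: each is a Diels-Alder reaction of an azine with an alkene or allene.

Same in both: the azine, a six-membered ring of four nitrogens and two carbons, read round as C6, N5, N3, C10, N4, N8. C6 carries a methyl group, C10 a hydrogen. The partner each time is an alkene with one substituent and the double bond C7-C2: C2 is the bare methylene end, and C7 carries one hydrogen and the substituent. Two bonds form, C6-C7 and C10-C2, so the alkene spans the ring from C6 to C10. No bond breaks outright. C7-C2 drops to a single bond. In the ring, C6-N5, C6-N8, N3-C10 and N4-C10 drop to single bonds, while N5-N3 and N8-N4 rise to double bonds. One group differs: the cyclopropyl member has a cyclopropyl ring on C7, joined through one of its carbons, and the methylseleno member has a methylseleno group on C7, joined through selenium. Either way the group sits directly on an atom that takes a new bond. Each product is a bicycle with C6 and C10 as bridgeheads, linked by three two-atom bridges: N5-N3, N8-N4 and C7-C2.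

At 1.0 kcal/mol or less a gap counts as too close to call; the numbers compared are barriers at B3LYP-D3(BJ)/def2-SVP in the gas phase; one set of geometries, from B3LYP-D3(BJ)/def2-SVP, serves both kinds of energy, and the harmonic frequencies come from there too; the two barriers have one kind of zero: the separated molecules; zero-point-corrected means that the zero-point energy of the harmonic vibrations is added to the electronic energy.

In electronic energy, the cyclopropyl member has a barrier of 10.0 kcal/mol and the methylseleno member one of 8.7 kcal/mol; the methylseleno member's is the lower by 1.3 kcal/mol.

The cyclopropyl member comes to a barrier of 12.0 kcal/mol in the zero-point-corrected energy, the methylseleno member to one of 10.6 kcal/mol; between the two lies a gap of 1.4 kcal/mol, the methylseleno member being the lower.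

Going from electronic energy to the zero-point-corrected energy, the barrier of the cyclopropyl member moves by +2.0 kcal/mol, that of the methylseleno member by +1.9 kcal/mol; taken as the methylseleno member's barrier less the cyclopropyl member's, the gap is -1.3 kcal/mol in electronic energy and -1.4 kcal/mol in the zero-point-corrected energy, a move of 0.1 kcal/mol.

Taking the counted pairs of the class together, 406 pairs of 314 reactions, the median size of a barrier's move is 1.7 kcal/mol, that of a gap's move 0.2 kcal/mol; 0.4 kcal/mol or less holds for eight of ten gaps; 254 of the pairs have a gap that is called in electronic energy: in the zero-point-corrected energy the order is kept in 242 of these, turned round in none and too close to call in 12; this pair is among those counted.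

Should a further pair of this class come up, the gap in electronic energy carries over to the zero-point-corrected energy as it is, within 0.4 kcal/mol in eight cases of ten; the barriers themselves move at least twice as far: 1.7 kcal/mol in the median against 0.2 kcal/mol; none of these numbers says how accurate the harmonic treatment is.

This pair's own move of the gap, 0.1 kcal/mol, lies within the 0.4 kcal/mol of eight in ten; the order of the two holds, with the methylseleno member the lower in electronic energy as in the zero-point-corrected energy.

How often such an estimate holds was counted on some computed cases of the class; for further cases it may hold less often.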